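I start from the bonds in `[H]/N=[C:9](\N)[N:6](N)N/[CH:8]=[N:2]\C>>[H]/N=[C:9](\N)[N:2](C)[CH:8]1N[N:6]1N`. N6-C8 forms. C9-N2 forms. N6-C9 breaks. C8-N2 drops to a single bond. That makes two bonds formed and one broken.

Now I read the atoms. C9 carries a doubly bonded nitrogen and an amino group, and both stay on it. Its third neighbour changes: N6 in the reactant, N2 in the product. N6 also carries an amino group and a nitrogen that is bonded to C8. N2 carries the methyl group and keeps it. The reactant has no ring. In the product, N2 holds the methyl group, C8 and C9. C8, N6 and the nitrogen between them make a three-membered ring. So this step carries C9 from N6 to N2 and joins N6 to C8.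

The saddle point of this step and the minima on both sides were optimised at B3LYP-D3(BJ)/def2-SVP in the gas phase. At the saddle point the reacting atoms form a ring of four atoms. Every other level here is a single point on those structures.

I have two open questions. How high is this saddle point above the reactant end? How far does that height differ from level to level? What follows is electronic energy at B3LYP-D3(BJ)/def2-SVP in the gas phase wherever nothing else is named, with each barrier counted from the minimum at the reactant end of the path.

I take the shifts one level at a time and keep that order. As for the first of the other levels, set against B3LYP-D3(BJ)/def2-SVP, B3LYP/def2-SVP//B3LYP-D3(BJ)/def2-SVP raises the barrier, counted from the minimum at the reactant end of the path, by 2.1 kcal/mol, both in electronic energy in the gas phase. For the second, set against B3LYP-D3(BJ)/def2-SVP, M06-2X/def2-TZVP//B3LYP-D3(BJ)/def2-SVP lowers the barrier, counted from the minimum at the reactant end of the path, by 3.0 kcal/mol, both in electronic energy in the gas phase. For the third, set against B3LYP-D3(BJ)/def2-SVP, ωB97M-V/def2-TZVP//B3LYP-D3(BJ)/def2-SVP lowers the barrier, counted from the minimum at the reactant end of the path, by 3.2 kcal/mol, both in electronic energy in the gas phase.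

With the shifts settled, I turn to the barriers themselves. Keeping the structures of the saddle point and of the minima on both sides as B3LYP-D3(BJ)/def2-SVP gave them, the barrier in electronic energy above the minimum at the reactant end of the path in the gas phase is 70.2 kcal/mol at B3LYP-D3(BJ)/def2-SVP, 72.3 kcal/mol at B3LYP/def2-SVP, 67.2 kcal/mol at M06-2X/def2-TZVP and 67.0 kcal/mol at ωB97M-V/def2-TZVP.

Now the two ends of the path. I keep the same order of levels, with the level of the geometry at the head. The calculation has a reaction energy in electronic energy between the minima at the two ends of the path at B3LYP-D3(BJ)/def2-SVP in the gas phase that comes to 11.2 kcal/mol. Next stands a reaction energy in electronic energy between the minima at the two ends of the path at B3LYP/def2-SVP//B3LYP-D3(BJ)/def2-SVP in the gas phase that comes to 11.8 kcal/mol. Then I note a reaction energy in electronic energy between the minima at the two ends of the path at M06-2X/def2-TZVP//B3LYP-D3(BJ)/def2-SVP in the gas phase that comes to 7.2 kcal/mol. The last entry is a reaction energy in electronic energy between the minima at the two ends of the path at ωB97M-V/def2-TZVP//B3LYP-D3(BJ)/def2-SVP in the gas phase that comes to 8.3 kcal/mol.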